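Seeing `O[C@@H]1[C@@H]([C@@H]([C@H]([C@H]2OCO[C@H]21)O)O)NC(C1=C[c:3]2c(cc([c:8]([O:5][CH2:4][CH:10]=[CH2:1])[cH:2]2)OCC=C)C1)=O>>[C@@H]1(O)[C@H]([C@@H](NC(C2CC3C=C([C:8](=[O:5])[C@H:2]([C:3]=3C=2)[CH2:1][CH:10]=[CH2:4])OCC=C)=O)[C@@H](O)[C@H]2[C@@H]1OCO2)O`, the forecaster pictured a single shift of the allyl group from O5 to C2. As drawn, the step is the Claisen rearrangement of an allyl aryl ether.

What changes between the drawn structures? The chain on O5 runs through C4 and C10 to C1. As drawn, C1-C2 forms and C4-O5 breaks. C10-C4 becomes a double bond and C1-C10 becomes single. O5-C8 becomes a double bond and C8-C2 becomes single. In the product C2 carries its hydrogen and the allyl group, and C8 is a ketone carbon. The second allyl ether stays on its ring carbon. The amide on the five-membered ring appears on both sides as the same group.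

What should the barrier depend on? The forecaster reasoned that the benzene ring would be given up in the product. That loss should weigh on the barrier in the gas phase with no catalyst present. The neighbouring allyloxy group was thought to lower the barrier only slightly. The fused five-membered ring should add only a small effect. The amide and the sugar-like ring should act as spectators. The forecaster inferred one figure for the barrier from these points.

What should the two bonds look like at the saddle point? The forecaster expected the weak allylic bond C4-O5 to stretch. It expected C1-C2 to be the longer of the two, because the breaking of one bond should be further along than the making of the other. The forecaster guessed one length for each bond.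

How large is the barrier? Energies and coordinates stem from a neural network potential named OrbMol v2. Gas-phase electronic energy is meant, measured from the path's first minimum. The calculation finds a 35.9 kcal/mol barrier, and the blind guess of 36.0 kcal/mol for the barrier turned out 0.1 kcal/mol too high. The path started from a single initial conformer.

What of the energy of the product? The step carries a reaction energy of 6.9 kcal/mol, from start to end of the path.

What do the bonds look like at the saddle point? The Wiberg bond orders stem from GFN2-xTB. The saddle point has a C1-C2 bond order of 0.38 in the transition structure and a C4-O5 bond order of 0.36. Around C2 and C8, the structure has a C8-C2 bond order of 1.21, a C2-C3 bond order of 1.20 and an O5-C8 bond order of 1.43. In the allyl chain, the same structure has a C10-C4 bond order of 1.47 and a C1-C10 bond order of 1.45.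

And the lengths of the two bonds? The reactant has C4-O5 of length 1.43 Å at the reactant end. For that bond, the optimised structure has C4-O5 at 2.00 Å at the saddle point, and the forecast of 2.15 Å for C4-O5 was 0.15 Å too long. The product has C1-C2 of length 1.56 Å at the product end. Beside that stands C1-C2 measuring 2.11 Å at the transition state; the guess of 2.30 Å for C1-C2 turned out 0.19 Å too long. The potential imitates ωB97M-V with def2-TZVPD. To match DFT on like steps, the energy of the saddle point was lowered by three tenths of a kcal/mol.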